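`COC(=O)C[N:3]=[N+:2]=[N-:7].C[C:6](CO)=[CH2:1]>>COC(=O)C[N:3]1[N:2]=[N:7][CH2:1][C@:6]1(C)CO`

`COC(=O)C[N:3]=[N+:2]=[N-:7].C[C:6](C)=[CH2:1]>>COC(=O)C[N:3]1[N:2]=[N:7][CH2:1][C:6]1(C)C`

Each of the two reactions drawn here, read from left to right, is a 1,3-dipolar cycloaddition of an azide to an alkene.

The azide is the same in the hydroxymethyl member and the methyl member: methyl azidoacetate, a methyl ester with the azide on the carbon next to the carbonyl. N3 is the azide nitrogen bonded to that carbon, N2 is the middle nitrogen and N7 is the end nitrogen. The alkene has the same core in both: a terminal methylene, C1, double-bonded to C6, and C6 carries one methyl group. Two bonds form, N3-C6 and N7-C1, joining the ends of the azide to the two alkene carbons. No bond is drawn as breaking outright: C6-C1 drops to a single bond, and N3-N2 drops to a single bond. The one change is the second group on C6. In the hydroxymethyl member it is a hydroxymethyl group, which makes the alkene an allylic alcohol; in the methyl member it is a second methyl group, which makes the alkene isobutene. Either way, this group sits directly on C6, a reacting atom that takes on the new bond to N3. The products are triazolines, rings of five atoms made up of N3, N2, N7, C1 and C6, with a double bond between N2 and N7. N3 keeps the ester side chain, C1 is a ring methylene, and C6 holds its methyl group and the changed group.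

No structure is optimised anew for either level: the geometries are those of B3LYP-D3(BJ)/def2-SVP; at 1.0 kcal/mol or less a gap counts as too close to call; a barrier means, for both members, the height above the separated molecules; every barrier below is an electronic energy in the gas phase. The barriers at M06-2X/def2-TZVP are 17.9 kcal/mol for the hydroxymethyl member and 22.8 kcal/mol for the methyl member: the two lie 4.9 kcal/mol apart, and the hydroxymethyl member has the lower barrier. At ωB97M-V/def2-TZVP the barrier is 15.0 kcal/mol for the hydroxymethyl member and 20.2 kcal/mol for the methyl member: the two lie 5.2 kcal/mol apart, and the hydroxymethyl member has the lower barrier. With the change of level the hydroxymethyl member's barrier moves by -2.9 kcal/mol and the methyl member's by -2.6 kcal/mol; taken as the methyl member's barrier less the hydroxymethyl member's, the gap is +4.9 kcal/mol at M06-2X/def2-TZVP and +5.2 kcal/mol at ωB97M-V/def2-TZVP, a move of 0.3 kcal/mol. Over 648 counted pairs, made of 640 reactions of this class, barriers move by 2.3 kcal/mol in the median, gaps by 0.2 kcal/mol, each taken without its sign; in eight of ten pairs the gap moves by 0.4 kcal/mol at most; among the 374 pairs with a called gap at M06-2X/def2-TZVP the order is the same at ωB97M-V/def2-TZVP for 353, the other way round for none and too close to call for 21; the count takes in this pair too. If a further pair of this class is in question, take the gap at M06-2X/def2-TZVP as the estimate of the gap at ωB97M-V/def2-TZVP, usually to within 0.4 kcal/mol; against a gap's 0.2 kcal/mol, a barrier's own median move is 2.3 kcal/mol: twice as much or more; the 0.4 kcal/mol comes from the spread of the gaps' moves and says nothing of the error of either level. This pair's gap moves by 0.3 kcal/mol, within the allowance of 0.4 kcal/mol; and the order stands: the lower barrier is the hydroxymethyl member's at M06-2X/def2-TZVP and at ωB97M-V/def2-TZVP.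

How often such an estimate holds was counted on some computed cases of the class; for further cases it may hold less often.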